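In `[CH2:7]=[C:4](Cl)[CH:3]=[O:8]` the chlorine sits on C4, the carbon between the methylene end C7 and the aldehyde carbon C3, which carries O8. In `[CH:2]1=[CH:1]OCC1` the reacting double bond C1-C2 lies inside a five-membered ring, and C1 is bonded to the ring oxygen.

What must change is plain from the product `Cl[C:4]1=[CH:3][O:8][C@@H:2]2CCO[C@@H:1]2[CH2:7]1`. C7-C1 forms and O8-C2 forms. C7-C4, C3-O8 and C1-C2 each drop to a single bond, and C4-C3 rises to a double bond. At the exo transition state the reacting atoms make a ring of six atoms.

How high should the climb be? The forecaster reasoned that the polarities of the two partners suit each other. It reasoned that the chlorine would make the aldehyde partner a stronger electrophile, so that the barrier should come out below that of a parent without chlorine.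

How much energy should be released? The forecaster argued that two pi bonds would be traded for two sigma bonds. It thought that the release would be held back by the strength of the carbonyl pi bond and by the fused product.

An energy needs its convention: barriers are counted from the separated molecules; unless something else is named they are given in electronic energy, in the gas phase, at ωB97M-V/def2-TZVP//B3LYP-D3(BJ)/def2-SVP. For this saddle point the calculation gives a barrier in electronic energy above the separated molecules at ωB97M-V/def2-TZVP//B3LYP-D3(BJ)/def2-SVP in the gas phase that comes to 24.2 kcal/mol. On the height, the blind forecast of 21.0 kcal/mol for the barrier in electronic energy above the separated molecules at ωB97M-V/def2-TZVP//B3LYP-D3(BJ)/def2-SVP in the gas phase came out 3.2 kcal/mol too low.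

The two sides of the reaction are separated by a -31.8 kcal/mol reaction energy in electronic energy between the separate, relaxed molecules of the two sides at ωB97M-V/def2-TZVP//B3LYP-D3(BJ)/def2-SVP in the gas phase. The blind forecast of -23.0 kcal/mol for the reaction energy in electronic energy between the separate, relaxed molecules of the two sides at ωB97M-V/def2-TZVP//B3LYP-D3(BJ)/def2-SVP in the gas phase came out 8.8 kcal/mol too high.

From where else can the same saddle point be counted? The two partners form a complex, and from that starting point one finds a barrier in electronic energy above the complex of the two partners at ωB97M-V/def2-TZVP//B3LYP-D3(BJ)/def2-SVP in the gas phase that comes to 29.7 kcal/mol.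

What do other levels make of the same geometries? Side by side, with the saddle point and the minima on both sides kept as optimised at B3LYP-D3(BJ)/def2-SVP, the barrier in electronic energy above the separated molecules in the gas phase comes to 17.0 kcal/mol at B3LYP-D3(BJ)/def2-SVP, 22.0 kcal/mol at M06-2X/6-311+G(d,p), 23.6 kcal/mol at M06-2X/def2-TZVP and 24.2 kcal/mol at ωB97M-V/def2-TZVP. For one of them, set against B3LYP-D3(BJ)/def2-SVP, M06-2X/6-311+G(d,p)//B3LYP-D3(BJ)/def2-SVP raises the barrier, counted from the separated molecules, by 5.0 kcal/mol, both in electronic energy in the gas phase. With the other basis, set against B3LYP-D3(BJ)/def2-SVP, M06-2X/def2-TZVP//B3LYP-D3(BJ)/def2-SVP raises the barrier, counted from the separated molecules, by 6.6 kcal/mol, both in electronic energy in the gas phase.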